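Two new bonds have to be made in this step, `C1[CH:2]=[CH:7][CH:9]=[CH:3]1.CC[C:4](C(=O)OC)=[CH2:5]>>CC[C@@:4]1(C(=O)OC)[C@@H:3]2C[C@@H:2]([CH:7]=[CH:9]2)[CH2:5]1`: C2-C5 and C3-C4. Nothing drawn breaks outright. The rest is a shuffle of double bonds. C2-C7 and C9-C3 are the two double bonds of the five-membered ring, and each drops to a single bond. C7-C9 rises to a double bond. C5-C4 drops to a single bond too. C5 is the methylene end of the other partner, and C4 carries both the ethyl group and the ester group, so C4 ends up as a ring carbon bearing those two groups.

As drawn, from left to right, this step is a Diels-Alder reaction.

The saddle point here is exo, with the ester carbonyl group s-cis to the C5-C4 double bond, and its reacting atoms form a ring of six atoms. It and the minima on both sides were optimised at B3LYP-D3(BJ)/def2-SVP. The two other levels, B3LYP/def2-SVP and M06-2X/6-31G(d), are single points on those same structures. As someone who reads a computed barrier before planning anything, I have two questions. How much does the number for this one saddle point depend on the level? And how high is it at each of them?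

For the energies, unless the sentence names something else, read every energy as electronic energy at B3LYP-D3(BJ)/def2-SVP in the gas phase and every barrier as measured from the separated molecules. Start with the dispersion term that is part of the geometry's own level. At B3LYP-D3(BJ)/def2-SVP, in electronic energy, the D3(BJ) dispersion term lowers the barrier, counted from the separated molecules, by 11.1 kcal/mol. Next comes the level with a different functional name and a different basis set. With B3LYP-D3(BJ)/def2-SVP as the reference, M06-2X/6-31G(d)//B3LYP-D3(BJ)/def2-SVP gives a barrier, counted from the separated molecules, that is 1.8 kcal/mol higher, in electronic energy in the gas phase.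

Those are the differences, and a chemist still wants the barriers themselves to write down. With the saddle point and the minima on both sides kept as optimised at B3LYP-D3(BJ)/def2-SVP, the barrier in electronic energy above the separated molecules in the gas phase comes to 7.5 kcal/mol at B3LYP-D3(BJ)/def2-SVP, 18.6 kcal/mol at B3LYP/def2-SVP and 9.3 kcal/mol at M06-2X/6-31G(d).

And what does the whole step come to, from the separate molecules to the bridged product `CC[C@]1(C(=O)OC)C[C@@H]2C=C[C@H]1C2`? The calculation arrives at a -26.0 kcal/mol reaction energy at B3LYP-D3(BJ)/def2-SVP in the gas phase, in electronic energy, between the separate, relaxed molecules of the two sides. Next to it stands a -15.4 kcal/mol reaction energy at B3LYP/def2-SVP//B3LYP-D3(BJ)/def2-SVP in the gas phase, in electronic energy, between the separate, relaxed molecules of the two sides. The third level gives a -32.2 kcal/mol reaction energy at M06-2X/6-31G(d)//B3LYP-D3(BJ)/def2-SVP in the gas phase, in electronic energy, between the separate, relaxed molecules of the two sides.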